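In `Clc1ccc([N:8]=[N+:4]=[N-:5])cc1.C[Se][CH:6]=[CH2:1]>>C[Se][C@@H:6]1[N:8](c2ccc(Cl)cc2)[N:4]=[N:5][CH2:1]1`, N8 carries the para-chlorophenyl ring and is joined through N4 to the terminal N5. On the other partner, C6 bears a selenium atom with a methyl group, and C1 is an unsubstituted methylene end. As drawn, from left to right, this step is a 1,3-dipolar cycloaddition of an azide to an alkene. Two bonds form, N8-C6 and N5-C1, and a ring of five atoms closes. The N8-N4 bond drops to a single bond, and so does C6-C1. In the drawn product, the ring nitrogen N8 holds the aryl group, and the neighbouring ring carbon C6 holds the selenium substituent, while C1 stands bonded to N5.

The saddle point of this step and the minima on both sides were optimised at B3LYP-D3(BJ)/def2-SVP in the gas phase. Each other level named below is a single point on those geometries. How high is the saddle point above the two starting molecules, and how far does the number differ from level to level? For the energies that now enter, unless the sentence names something else, read every energy as electronic energy at B3LYP-D3(BJ)/def2-SVP in the gas phase and every barrier as measured from the separated molecules. The level of the optimisation gives a barrier of 12.6 kcal/mol at B3LYP-D3(BJ)/def2-SVP in the gas phase, in electronic energy, above the separated molecules. The first single point gives a barrier of 19.4 kcal/mol at B3LYP/6-31G(d)//B3LYP-D3(BJ)/def2-SVP in the gas phase, in electronic energy, above the separated molecules. The second single point yields a barrier of 17.9 kcal/mol at ωB97X-D/def2-SVP//B3LYP-D3(BJ)/def2-SVP in the gas phase, in electronic energy, above the separated molecules.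

What energy separates the closed ring from the two starting molecules? For the whole step, the level of the optimisation gives a reaction energy of -29.9 kcal/mol at B3LYP-D3(BJ)/def2-SVP in the gas phase, in electronic energy, between the separate, relaxed molecules of the two sides. The first single point assigns the step a reaction energy of -23.2 kcal/mol at B3LYP/6-31G(d)//B3LYP-D3(BJ)/def2-SVP in the gas phase, in electronic energy, between the separate, relaxed molecules of the two sides. From the second single point comes a reaction energy of -35.5 kcal/mol at ωB97X-D/def2-SVP//B3LYP-D3(BJ)/def2-SVP in the gas phase, in electronic energy, between the separate, relaxed molecules of the two sides.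

How large is the shift of each single-point barrier against the barrier from the level of the optimisation? Taking the levels in the same sequence, with B3LYP-D3(BJ)/def2-SVP as the reference, B3LYP/6-31G(d)//B3LYP-D3(BJ)/def2-SVP gives a barrier, counted from the separated molecules, that is 6.8 kcal/mol higher, in electronic energy in the gas phase. For the remaining level, with B3LYP-D3(BJ)/def2-SVP as the reference, ωB97X-D/def2-SVP//B3LYP-D3(BJ)/def2-SVP gives a barrier, counted from the separated molecules, that is 5.3 kcal/mol higher, in electronic energy in the gas phase.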